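In `O=[N+]([O-])c1cccc(-[n:8]2[c:5](=O)[o:9][c:3](-c3ccccc3)[n:2]2)c1>>O=[C:5]=[O:9].O=[N+]([O-])c1cccc([N-:8][N+:2]#[C:3]c2ccccc2)c1` the bonds that have to break are C3-O9 and N8-C5, and no bond forms between atoms that were unbonded. The step drawn here, read from left to right, is a loss of carbon dioxide from a 1,3,4-oxadiazol-2(3H)-one to a nitrile imine. The reactant is built on a five-membered ring that runs N8, C5, O9, C3, N2 and closes through the bond from N2 to N8. C5 is a carbonyl carbon: it bears an exocyclic oxygen and has N8 and O9 as its ring neighbours. C3 carries an unsubstituted phenyl group and is drawn with a double bond to N2. N8 carries the aryl group, a benzene ring with a nitro group meta to the point of attachment. Breaking C3-O9 and N8-C5 cuts the ring in two places and frees a fragment made of C5, O9 and the exocyclic oxygen. In that fragment C5-O9 rises to a double bond, beside the double bond that C5 already has to its exocyclic oxygen. The second product holds the remaining atoms as an open chain: the nitrophenyl group on N8, then N2, then C3, then the phenyl group. C3-N2 is drawn there as a triple bond. N8 bears a formal negative charge and N2 a formal positive charge, and the reactant as drawn has neither charge on these two atoms. As its zero a barrier has the reactant at its lowest located minimum; the barriers told here are electronic energies, all at B3LYP-D3(BJ)/def2-SVP; a solvent model enters by single points alone, on the geometries optimised in the gas phase. This step's barrier is 52.4 kcal/mol in the gas phase and 49.9 kcal/mol in a conductor-like polarizable continuum model of acetonitrile, and the shift is -2.5 kcal/mol. Taking the 111 counted steps of the class together, the same change of medium shifts the barrier by -4.0 kcal/mol in the median, and by -5.4 kcal/mol to -2.7 kcal/mol in eight of ten; this step is one of the counted; it lies above that span. For a further step that belongs to this class, its barrier in the gas phase less 4.0 kcal/mol stands for the one in the conductor-like model of acetonitrile; the margin on that is 1.4 kcal/mol, the span's greatest distance from the median; what the margin covers is the shift's spread among the counted steps, not a model's error. For the step at hand, 52.4 kcal/mol less 4.0 kcal/mol gives 48.4 kcal/mol; computed in the conductor-like model of acetonitrile, the barrier is 49.9 kcal/mol, and that leaves 1.5 kcal/mol, outside the margin; without the 4.0 kcal/mol of the rule the gap is 2.5 kcal/mol.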